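Question: what does "the barrier" mean for the step `C[S-:2].C1CC[CH:9]([Br:3])CC1>>C[S:2][CH:9]1CCCCC1.[Br-:3]`, and which numbers can rightly carry that name?

Start with the structures as drawn. The sulfur S2 of `C[S-:2]` bears a formal negative charge and one methyl group. The carbon C9 of `[Br:3][CH:9]1CCCCC1` is a ring member of a six-membered carbocycle; it holds Br3, one hydrogen and two ring methylene neighbours. In the products S2 is bonded to C9 and bromide is free. The bond S2-C9 forms and the bond C9-Br3 breaks, both in the same step, and the negative charge passes from sulfur to bromine.

How high is the saddle point of this exchange, and how does the answer depend on what is counted? A convention is needed before any value is quoted: unless something else is named, an energy here is an electronic energy at ωB97M-V/def2-TZVP on geometries from B3LYP-D3(BJ)/ma-def2-SVP (with p functions on hydrogen) in a conductor-like polarizable continuum model of acetonitrile, and a barrier is counted from the separated molecules; the geometries were optimised in that medium too.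

In that convention the calculation gives a barrier of 15.3 kcal/mol in electronic energy above the separated molecules at ωB97M-V/def2-TZVP//B3LYP-D3(BJ)/ma-def2-SVP (with p functions on hydrogen) in a conductor-like polarizable continuum model of acetonitrile. This is the bare energy of fixed nuclei.

The next kind of energy adds the zero-point term. Zero-point energy is the vibrational energy that a molecule keeps even in its lowest vibrational state. With it included, the step has a barrier of 14.9 kcal/mol in electronic energy with zero-point energy above the separated molecules at ωB97M-V/def2-TZVP//B3LYP-D3(BJ)/ma-def2-SVP (with p functions on hydrogen) in a conductor-like polarizable continuum model of acetonitrile. Thermal terms then lead to a barrier of 15.4 kcal/mol in enthalpy above the separated molecules at ωB97M-V/def2-TZVP//B3LYP-D3(BJ)/ma-def2-SVP (with p functions on hydrogen) in a conductor-like polarizable continuum model of acetonitrile.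

What does the free energy do to a step in which two molecules meet in one saddle point? According to the computed frequencies, going from electronic energy to free energy (harmonic, 1 atm) at B3LYP-D3(BJ)/ma-def2-SVP (with p functions on hydrogen) in a conductor-like polarizable continuum model of acetonitrile raises the barrier, counted from the separated molecules, by 7.7 kcal/mol. The resulting value is a barrier of 23.0 kcal/mol in free energy (harmonic, 1 atm) above the separated molecules at ωB97M-V/def2-TZVP//B3LYP-D3(BJ)/ma-def2-SVP (with p functions on hydrogen) in a conductor-like polarizable continuum model of acetonitrile.

Two choices remain inside the free energy. One is the treatment of the low modes, and with the other treatment the same saddle point shows a barrier of 24.7 kcal/mol in free energy (low modes after Grimme, 1 atm) above the separated molecules at ωB97M-V/def2-TZVP//B3LYP-D3(BJ)/ma-def2-SVP (with p functions on hydrogen) in a conductor-like polarizable continuum model of acetonitrile. The other choice is the standard state, and in the harmonic treatment the change of state leads to a barrier of 21.1 kcal/mol in free energy (harmonic, 1 M) above the separated molecules at ωB97M-V/def2-TZVP//B3LYP-D3(BJ)/ma-def2-SVP (with p functions on hydrogen) in a conductor-like polarizable continuum model of acetonitrile.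

Next, the level of theory, with the structures left untouched. On the geometries optimised at B3LYP-D3(BJ)/ma-def2-SVP (with p functions on hydrogen), the saddle point's and those of the minima on both sides, the barrier in electronic energy above the separated molecules in a conductor-like polarizable continuum model of acetonitrile comes to 11.0 kcal/mol at B3LYP-D3(BJ)/ma-def2-SVP (with p functions on hydrogen), 15.3 kcal/mol at M06-2X/def2-TZVP, 16.6 kcal/mol at ωB97X-D/def2-TZVP and 15.3 kcal/mol at ωB97M-V/def2-TZVP.

Which single number answers the question when both choices inside the free energy are made the other way? The answer to quote is a barrier of 22.8 kcal/mol in free energy (low modes after Grimme, 1 M) above the separated molecules at ωB97M-V/def2-TZVP//B3LYP-D3(BJ)/ma-def2-SVP (with p functions on hydrogen) in a conductor-like polarizable continuum model of acetonitrile.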